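`C[C:1]#[N+:8][O-:6].O=C1C=CC(=O)[CH:2]=[C:3]1Br`

Five atoms take part at the saddle point, and they form a ring there: C1, N8 and O6 from the nitrile oxide `C[C:1]#[N+:8][O-:6]`, C2 and C3 from the bromoquinone `O=C1C=CC(=O)[C:3](Br)=[CH:2]1`. C1 carries a methyl group and O6 the formal negative charge, with N8 between them bearing the positive one. C3 is the ring carbon that holds the bromine, and C2 is its neighbour across the double bond, bearing a hydrogen. Two bonds form: C1-C3 is a new bond, and O6-C2 is a new bond. The triple bond C1-N8 drops to a double bond, and C3-C2 drops to a single bond. The product is `C[C:1]1=[N:8][O:6][C@@H:2]2C(=O)C=CC(=O)[C@:3]12Br`, in which C3 keeps its bromine at the junction of the two rings.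

The saddle point and the minima on both sides were optimised at B3LYP-D3(BJ)/def2-SVP in the gas phase; the other levels are single points on those geometries. Anyone who wants to quote a barrier for this step has to name a level with it. A word on conventions comes before any energy: unless something else is named, an energy here is an electronic energy at B3LYP-D3(BJ)/def2-SVP in the gas phase, and a barrier is counted from the separated molecules.

What does the change of basis set, with the rest kept, do to the barrier? What does the other functional do with the basis set kept? How high is the barrier at each of the three levels?

The shifts come before the barriers themselves. For the basis set, the calculation finds that in electronic energy in the gas phase, the change from B3LYP-D3(BJ)/def2-SVP to B3LYP-D3(BJ)/def2-TZVP//B3LYP-D3(BJ)/def2-SVP raises the barrier, counted from the separated molecules, by 3.6 kcal/mol. For the second single point, in electronic energy in the gas phase, the change from B3LYP-D3(BJ)/def2-SVP to PBE0-D3(BJ)/def2-SVP//B3LYP-D3(BJ)/def2-SVP moves the barrier, counted from the separated molecules, by 0.4 kcal/mol, which counts as about the same.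

Now the barriers, in the same order of levels: with the saddle point and the minima on both sides kept as optimised at B3LYP-D3(BJ)/def2-SVP, the barrier in electronic energy above the separated molecules in the gas phase comes to 5.2 kcal/mol at B3LYP-D3(BJ)/def2-SVP, 8.9 kcal/mol at B3LYP-D3(BJ)/def2-TZVP and 4.8 kcal/mol at PBE0-D3(BJ)/def2-SVP.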